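Question: given `CS[C:4]1=[C:5](C)[C@H:7]2[N:2]=[N:10][C@:8]1(C)[N:6]=[N:9]2>>CS[c:4]1[c:8](C)[n:10][n:2][cH:7][c:5]1C.[N:9]#[N:6]`, which bonds have to be broken and made, between which atoms, and what barrier does the step have?

The step drawn here, read from left to right, is a retro-Diels-Alder loss of dinitrogen from the bicyclic adduct of an azine and an alkyne.

C8-N6 and N9-C7 have to break, and no pair of atoms unbonded in the reactant has to be joined. The reactant `CS[C:4]1=[C:5](C)[C@H:7]2[N:2]=[N:10][C@:8]1(C)[N:6]=[N:9]2` is bicyclic, with two bridgehead carbons, C7 and C8, linked by three bridges of two atoms each: C4 and C5, N2 and N10, N6 and N9. Each bridge is drawn with a double bond. C7 bears a hydrogen and C8 a methyl group, while C4 carries the methylthio group and C5 a methyl group. N6 and N9 leave as dinitrogen, `[N:9]#[N:6]`, and N6-N9 becomes a triple bond. The other two bridges remain joined through C7 and C8 as one six-membered ring, `CS[c:4]1[c:5](C)[cH:7][n:2][n:10][c:8]1C`, drawn aromatic, with N2 and N10 adjacent. C8-N10 and C7-N2 gain double-bond character. Outside the ring, C7 now bears its hydrogen and C8 its methyl group.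

On geometries from B3LYP-D3(BJ)/def2-SVP throughout: electronic energies in the gas phase, with barriers from the reactant at its lowest located minimum.

This step's barrier is 1.4 kcal/mol at B3LYP-D3(BJ)/def2-SVP and 1.0 kcal/mol at B3LYP-D3(BJ)/def2-TZVP: it moves by -0.4 kcal/mol.

In its class 54 steps are computed alike, median move -0.5 kcal/mol; eight of ten moves range from -0.6 kcal/mol to -0.4 kcal/mol: this step lies at the upper edge of that span.

The barrier at B3LYP-D3(BJ)/def2-TZVP of a next step computed alike is estimated by its barrier at B3LYP-D3(BJ)/def2-SVP with the class's median added, give or take 0.1 kcal/mol: among the steps counted the allowance covered eight of ten or more.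

Left as it stands, this step's 1.4 kcal/mol at B3LYP-D3(BJ)/def2-SVP lies 0.4 kcal/mol from its barrier at B3LYP-D3(BJ)/def2-TZVP; once the median is added the distance is 0.1 kcal/mol (the sum: 0.9 kcal/mol): within the allowance.

This step is itself among the 54 steps counted.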